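Which bonds change in this step, and what barrier does it have? In `C[CH2:2][CH2:7][NH:6][NH2:1]>>[H]/[N:1]=[NH+:6]\[CH2-:7].C[CH3:2]`, C2-H1 has to be made, and C7-C2 and N1-H1 have to be broken. A carbon-hydrogen bond forms, a carbon-carbon bond breaks, a hydrogen-nitrogen bond breaks and a nitrogen-nitrogen single bond becomes a double bond: this pattern the step shares with the other members of its class, steps that start from one molecule, all from a public data set, all recomputed alike. In the steps of one class the same bonds change and the same ones share an atom; the members have at most 10 non-hydrogen atoms. The reactant is propylhydrazine, one molecule with an open chain of three carbons ending in two nitrogens. C2 carries a methyl group and two hydrogens and is bonded to C7. C7 carries two hydrogens and links C2 to N6. N6 carries one hydrogen and links C7 to N1, the terminal nitrogen, which carries H1 and one further hydrogen. H1 passes from N1 to C2, and C2 takes it in place of C7. At the saddle point the reacting atoms C2, C7, N6, N1 and H1 form a ring of five atoms. The step gives two products. One is ethane, in which C2 now bears three hydrogens beside its methyl group. The other is a fragment of three non-hydrogen atoms: N1 now bears a single hydrogen, N6 bears one hydrogen and a positive formal charge, and C7 bears two hydrogens and a negative formal charge. Gas phase, electronic energies, barriers from the minimum at the reactant end of the path; the geometries come from B3LYP-D3(BJ)/def2-SVP. 69.5 kcal/mol at B3LYP/def2-SVP, 69.2 kcal/mol at B3LYP-D3(BJ)/def2-SVP: this step's barrier moves by -0.3 kcal/mol between the two. Eight of ten of the 57 steps of its class computed alike show a move between -0.9 kcal/mol and +0.3 kcal/mol, with a median of -0.4 kcal/mol: this step lies inside that span. A small median move, -0.4 kcal/mol: the allowance is what to mind; for a next step of this class computed alike, add the class's median to its barrier at B3LYP/def2-SVP and allow 0.7 kcal/mol either way for the barrier at B3LYP-D3(BJ)/def2-SVP: in the class itself that held for eight of ten or more of the steps. Left as it stands, this step's 69.5 kcal/mol at B3LYP/def2-SVP lies 0.3 kcal/mol from its barrier at B3LYP-D3(BJ)/def2-SVP; the sum with the median, 69.1 kcal/mol, is 0.1 kcal/mol off, within the allowance. The 57 steps counted include this step.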